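`c1ccc([CH:2]=[N+:6]=[N-:9])cc1.FC(F)[C:4]#[CH:7]>>FC(F)[C:4]1=[CH:7][C@@H:2](c2ccccc2)[N:6]=[N:9]1`

`O=S(=O)(c1ccccc1)[CH:2]=[N+:6]=[N-:9].FC(F)[C:4]#[CH:7]>>O=S(=O)(c1ccccc1)[C@H:2]1[N:6]=[N:9][C:4](C(F)F)=[CH:7]1`

Each of the two reactions drawn here, read from left to right, is a 1,3-dipolar cycloaddition of a diazo compound to an alkyne.

One thing differs between the two drawings: the group on C2. In the phenyl member, C2 carries a benzene ring, attached through a ring carbon. In the phenylsulfonyl member, C2 carries a sulfur that bears two doubly bonded oxygens and a benzene ring. In both members C2 also has one hydrogen and is the carbon end of the diazo unit, the chain C2, N6, N9, drawn with a plus charge on N6 and a minus charge on N9. The alkyne partner is the same molecule in both: C7 is its terminal carbon, with one hydrogen, and C4 carries a difluoromethyl group.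

Both members make the same two new bonds: C2-C7 forms and N9-C4 forms. As drawn, no bond breaks. C2-N6 drops to a single bond and C7-C4 drops to a double bond. The changed group sits directly on C2, an atom that gains a bond.

Each product is a neutral five-membered ring of C2, N6, N9, C4 and C7, with no formal charges left. The two ring nitrogens are joined by a double bond. C2 is now the ring atom with four single bonds, and it holds the hydrogen and the phenyl or phenylsulfonyl group. The difluoromethyl group stays on C4.

The kind of energy and the medium stay the same throughout: electronic energy, in the gas phase; at 1.0 kcal/mol or less a gap counts as too close to call; no structure is optimised anew for either level: the geometries are those of B3LYP-D3(BJ)/def2-SVP; for either member a barrier is the height above the separated molecules.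

The phenyl member comes to a barrier of 15.7 kcal/mol at B3LYP/def2-SVP, the phenylsulfonyl member to one of 17.9 kcal/mol, a gap of 2.2 kcal/mol with the phenyl member as the lower.

At B3LYP-D3(BJ)/def2-SVP, the phenyl member has a barrier of 9.5 kcal/mol and the phenylsulfonyl member one of 7.9 kcal/mol, a gap of 1.6 kcal/mol with the phenylsulfonyl member as the lower.

Set against B3LYP/def2-SVP, B3LYP-D3(BJ)/def2-SVP moves the phenyl member's barrier by -6.2 kcal/mol and the phenylsulfonyl member's by -10.0 kcal/mol; the gap between the two, counted as the phenylsulfonyl member's barrier less the phenyl member's, changes from +2.2 kcal/mol to -1.6 kcal/mol, by 3.8 kcal/mol.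

Across 327 counted pairs of 313 reactions in this class, the same change of level moves a barrier by 6.9 kcal/mol in the median and a pair's gap by 0.7 kcal/mol, sizes without sign; eight of ten gaps move by 1.8 kcal/mol or less; of the 238 pairs whose gap is called at B3LYP/def2-SVP, the order at B3LYP-D3(BJ)/def2-SVP is the same in 184, the reverse in 11 and too close to call in 43; this pair is one of those counted.

If a further pair of this class is in question, the gap at B3LYP/def2-SVP stands for the gap at B3LYP-D3(BJ)/def2-SVP, give or take 1.8 kcal/mol in eight cases of ten; a barrier by itself moves by 6.9 kcal/mol in the median, at least twice as far as a gap (0.7 kcal/mol); none of these numbers says how accurate either level is.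

For this pair the gap's move is 3.8 kcal/mol: beyond the 1.8 kcal/mol that covers eight cases of ten; the phenyl member has the lower barrier at B3LYP/def2-SVP and the phenylsulfonyl member at B3LYP-D3(BJ)/def2-SVP: the order turns.

How often such an estimate holds was counted on some computed cases of the class; for further cases it may hold less often.

With the geometries unchanged, a better level, ωB97M-V/def2-TZVP, gives barriers of 12.4 kcal/mol for the phenyl member and 14.3 kcal/mol for the phenylsulfonyl member. By those values the phenyl member has the lower barrier, the reverse of the order found above.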